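The forecaster could see the drawn structures, the bonds that change, the level and the medium. It could see no energy, no length and no bond order of the calculation.

The reaction as drawn is `Clc1ccc([N:4]=[N+:7]=[N-:6])cc1.c1csc([C:1]#[CH:8])c1>>Clc1ccc(-[n:4]2[n:7][n:6][c:1](-c3cccs3)[cH:8]2)cc1`. As drawn, from left to right, this step is a 1,3-dipolar cycloaddition of an azide to an alkyne. Partner A is `[N-:6]=[N+:7]=[N:4]c1ccc(Cl)cc1`, which bears N4, N6 and N7, and partner B is `[CH:8]#[C:1]c1cccs1`, which bears C1 and C8.

What do the structures show? N4 carries the chlorophenyl ring and is bonded to N7, which stands in the middle of the azide, with N6 at its end. C8 is the terminal alkyne carbon and carries a hydrogen, and C1 is the alkyne carbon that carries the thiophene ring. The bonds N4-C8 and N6-C1 form. The product holds a five-membered ring of three nitrogen atoms and two carbon atoms. In that ring N4 keeps the chlorophenyl ring and C1 keeps the thiophene ring, with C8 between N4 and C1 and with N6 between C1 and N7.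

How high should the barrier be? The forecaster reasoned that neither partner was strongly activated and that no catalyst helped. It expected a barrier of the kind an uncatalysed union of an azide and an alkyne would have, counted from the encounter complex of the two partners.

Which of the two new bonds should be the shorter one at the transition state? The forecaster mistook N6 for the more nucleophilic end of the dipole, which in an azide is the substituted nitrogen, here N4. It argued that C1 could accommodate partial positive charge through the thiophene ring. On that reasoning, N6-C1 should be the more advanced bond, and N4-C8 should lag and be somewhat longer.

Where on the path should the transition state lie? The forecaster reasoned that both distances would stay apart from their final ring values and that the two partners would have bent only partway. It concluded that the transition state would be central.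

What lengths does the optimised saddle point have? The first new bond comes out as N4-C8 at 2.17 Å at the transition state. The forecast of 2.28 Å for N4-C8 was 0.11 Å too long, which counts as a hit. The second comes out as N6-C1 at 2.23 Å. The forecast of 2.15 Å for N6-C1 was 0.08 Å too short, which counts as a hit. Set side by side, N6-C1 at the transition state, 2.23 Å, is longer than N4-C8, 2.17 Å. The forecast that N4-C8 would be the longer of the two does not hold. The ring closes with N4-C8 at 1.36 Å at the product end of the path and N6-C1 at 1.37 Å.

How far have the bonds come at that point? The charges are IAO charges and the bond orders are of Wiberg's kind, in the IAO basis, at B3LYP-D3(BJ)/def2-SVP. In the calculation, the bond order of N4-C8 at the transition state, 0.28, and that of N6-C1, 0.28, are about the same. Within the azide and the alkyne, the saddle point has a bond order of 2.15 for N7-N6 at the transition state and a bond order of 2.44 for C8-C1.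

What happens to the charge on the two nitrogens that take up new bonds? The path opens with a charge of -0.25 e on N4 at the reactant end of the path and a charge of -0.17 e on N6. The saddle point has a charge of -0.17 e on N4 at the transition state and a charge of -0.14 e on N6.

What is the course of the path? Here along the path the bonds change in one stage, and along the path N4-C8 and N6-C1 change together. In numbers, N4-C8 has made 23% of its change in bond order at the transition state, and N6-C1 has made 22% of its change in bond order. On average the two forming bonds stand at 22% of their change in bond order. The blind forecast that the transition state would be central does not hold: the transition state is early.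

What does it cost to bring the two partners into this shape? The setting, unless another is named: electronic energy, ωB97M-V/def2-TZVP//B3LYP-D3(BJ)/def2-SVP, the gas phase, with a barrier measured from the complex of the two partners. For the distortion, the electronic distortion energy of partner B at B3LYP-D3(BJ)/def2-SVP in the gas phase, 8.9 kcal/mol, is smaller than that of partner A, 17.7 kcal/mol. Beside these costs stands an electronic interaction energy of -12.6 kcal/mol between the two distorted partners at the transition state at B3LYP-D3(BJ)/def2-SVP in the gas phase.

How do the frontier orbitals of the two partners line up? The gap from the HOMO of partner A to the LUMO of partner B at B3LYP-D3(BJ)/def2-SVP, 5.1 eV, and the gap from the HOMO of partner B to the LUMO of partner A at B3LYP-D3(BJ)/def2-SVP, 4.9 eV, are about the same.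

What does the whole step give? The calculation arrives at a -65.2 kcal/mol reaction energy between the minima at the two ends of the path, in electronic energy at ωB97M-V/def2-TZVP//B3LYP-D3(BJ)/def2-SVP in the gas phase.

How high is the barrier itself? The barrier in electronic energy above the complex of the two partners in the gas phase, always with the saddle point and the minima on both sides as optimised at B3LYP-D3(BJ)/def2-SVP, comes to 22.8 kcal/mol at B3LYP-D3(BJ)/def2-SVP, 25.1 kcal/mol at M06-2X/6-31G(d), 23.1 kcal/mol at PBE0-D3(BJ)/def2-TZVP, 27.9 kcal/mol at ωB97X-D/def2-TZVP and 26.4 kcal/mol at ωB97M-V/def2-TZVP. The blind forecast of 25.0 kcal/mol for the barrier in electronic energy above the complex of the two partners at ωB97M-V/def2-TZVP//B3LYP-D3(BJ)/def2-SVP in the gas phase was 1.4 kcal/mol too low, which counts as a hit.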